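Start at the reactant end of the path, with every bond still as drawn. Two molecules are on the table, and the whole change is written as `Clc1ccccc1[C:3]#[N+:1][O-:5].C[C:4]#[C:8]Br>>C[c:4]1[c:3](-c2ccccc2Cl)[n:1][o:5][c:8]1Br`. As drawn, from left to right, this step is a 1,3-dipolar cycloaddition of a nitrile oxide to an alkyne.

Take the left side atom by atom. In the nitrile oxide, C3 carries a benzene ring with a chlorine on the neighbouring ring carbon. C3 is triply bonded to N1, and N1 is bonded to O5. N1 bears a formal plus charge and O5 a formal minus charge. In the alkyne, C4 carries a methyl group, C8 carries a bromine, and C4 and C8 share a triple bond.

Now the right side. Two bonds form: C3-C4 and O5-C8. The new ring of the drawn product holds five atoms: N1, O5, C8, C4 and C3. The bromine stays on C8, the methyl group stays on C4, and the chlorinated benzene ring stays on C3. C3-N1 is drawn triple on the left and double on the right, and C4-C8 is drawn the same way. O5 ends up bonded to both N1 and C8. No atom is lost: everything on the left appears on the right, in one molecule.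

That is what the drawing gives, and the rest needs numbers. From here on, what follows is electronic energy at B3LYP-D3(BJ)/def2-SVP in the gas phase, with each barrier counted from the complex of the two partners, wherever nothing else is named. For the bonds, by bond order is meant the Wiberg bond order in the IAO basis, by charge the IAO charge.

The pairs of atoms to watch are C3 with C4 and O5 with C8. 1% of the way along the stretch of the path in which the bonds change, the electronic energy at B3LYP-D3(BJ)/def2-SVP in the gas phase lies 15.0 kcal/mol above the complex of the two partners; C3-C4 measures 2.56 Å (bond order 0.06), O5-C8 measures 2.52 Å (0.06).

Where on this path does the transition state lie? The transition state comes at 24% of the stretch of the path in which the bonds change.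

How far have the bond changes come there? Judged by how far the bond changes have come at the transition state, 19% on average (under 40% early, over 60% late), the transition state is early; the per cent of the stretch says where it lies on the way, which is another measure.

How high does the transition state stand? The calculation gives a 20.2 kcal/mol barrier at B3LYP-D3(BJ)/def2-SVP in the gas phase, in electronic energy, above the complex of the two partners. Beside it stands a 22.2 kcal/mol barrier at ωB97M-V/def2-TZVP//B3LYP-D3(BJ)/def2-SVP in the gas phase, in electronic energy, above the complex of the two partners.

The path has a single stage.

What do C3-C4 and O5-C8 look like past the transition state? 74% of the way along the stretch of the path in which the bonds change, the electronic energy at B3LYP-D3(BJ)/def2-SVP in the gas phase lies 24.2 kcal/mol below the complex of the two partners; C3-C4 measures 1.65 Å (bond order 0.96), O5-C8 measures 1.78 Å (0.77). The point at 74% of that stretch is not the path's end: its energy stands 48.7 kcal/mol above the minimum at the product end of the path. For the whole step, the calculation has a reaction energy of -72.9 kcal/mol at B3LYP-D3(BJ)/def2-SVP in the gas phase, in electronic energy, between the minima at the two ends of the path.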